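`C=CC[N+:2](=[CH2:6])[O-:9].CO/[CH:4]=[CH:8]/C`

Two bonds have to be made in this step: C6-C8 forms between the methylene carbon of `C=CC[N+:2](=[CH2:6])[O-:9]` and the methyl-bearing alkene carbon of `C/[CH:8]=[CH:4]/OC`, and O9-C4 forms between the oxide oxygen and the alkene carbon that carries the methoxy group. No bond is broken outright. As drawn, C6-N2 drops to a single bond and C8-C4 drops to a single bond, while the formal charges on N2 and O9 of the starting material are absent in the product. The outcome is `C=CC[N:2]1[CH2:6][C@H:8](C)[C@@H:4](OC)[O:9]1`, a saturated five-membered ring in which N2 keeps its allyl group, C8 its methyl group and C4 its methoxy group. The whole change, with labels, is `C=CC[N+:2](=[CH2:6])[O-:9].CO/[CH:4]=[CH:8]/C>>C=CC[N:2]1[CH2:6][C@H:8](C)[C@@H:4](OC)[O:9]1`.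

At the saddle point the reacting atoms form a ring of five atoms, and the approach is exo. Endo and exo go by the alkene's methyl group here, and not by its ether group. The saddle point and the minima on both sides were optimised at B3LYP-D3(BJ)/def2-SVP in the gas phase; the remaining levels discussed below are single points on those structures.

Two questions are open for a case of this kind. How high is the barrier at the level of the geometries? And what does each of the other levels give for it, and for the reaction energy?

A convention is needed before any energy is quoted: energies are given in electronic energy at B3LYP-D3(BJ)/def2-SVP in the gas phase, unless something else is named, and a barrier is counted from the separated molecules. For the addition of the two molecules, the barrier in electronic energy above the separated molecules in the gas phase, always with the saddle point and the minima on both sides as optimised at B3LYP-D3(BJ)/def2-SVP, comes to 5.9 kcal/mol at B3LYP-D3(BJ)/def2-SVP, 10.5 kcal/mol at M06-2X/6-311+G(d,p) and 12.9 kcal/mol at M06-2X/def2-TZVP.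

The reaction energies form a separate set. The level of the geometries yields a -36.6 kcal/mol reaction energy in electronic energy between the separate, relaxed molecules of the two sides at B3LYP-D3(BJ)/def2-SVP in the gas phase. The single point with the Pople-type basis set has a -41.4 kcal/mol reaction energy in electronic energy between the separate, relaxed molecules of the two sides at M06-2X/6-311+G(d,p)//B3LYP-D3(BJ)/def2-SVP in the gas phase. The remaining single point comes out as a -38.9 kcal/mol reaction energy in electronic energy between the separate, relaxed molecules of the two sides at M06-2X/def2-TZVP//B3LYP-D3(BJ)/def2-SVP in the gas phase.

What remains is the difference of each barrier from that of the geometry's own level, taken in the same order of levels. For this saddle point, going from B3LYP-D3(BJ)/def2-SVP to M06-2X/6-311+G(d,p)//B3LYP-D3(BJ)/def2-SVP, in electronic energy in the gas phase, raises the barrier, counted from the separated molecules, by 4.6 kcal/mol. For the other single-point level, going from B3LYP-D3(BJ)/def2-SVP to M06-2X/def2-TZVP//B3LYP-D3(BJ)/def2-SVP, in electronic energy in the gas phase, raises the barrier, counted from the separated molecules, by 7.0 kcal/mol.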